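Let us start with what the drawing tells us. The first molecule is `CC[C:8](C(=O)OC)=[N+:3]=[N-:6]`. Its carbon C8 carries an ethyl group and a methyl ester group, and it is doubly bonded to N3, which bears the formal positive charge; the terminal N6 bears the negative one. The second molecule is `C1[CH:4]=[CH:5]1`, a ring of three carbons in which C4 and C5 share the double bond and the remaining carbon is a methylene.

Now we look at the product, `CC[C@:8]1(C(=O)OC)[N:3]=[N:6][C@H:5]2C[C@@H:4]12`. C8 is joined to C4 there, and N6 is joined to C5. Two bonds form: C8-C4 is a new bond and N6-C5 is a new bond. C8-N3 drops to a single bond, and C4-C5 drops to a single bond as well. The small carbon ring stays intact, so the product is bicyclic, with C4 and C5 shared between the two rings. At the saddle point the reacting atoms C8, N3, N6, C5 and C4 form a ring of five atoms, and the ester carbonyl group is s-trans to the reacting C8-N3 double bond.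

The saddle point and the minima on both sides were optimised at B3LYP-D3(BJ)/def2-SVP; at each of the other levels we have single points on those structures. What do we want to know? How high is the barrier, and how far does the number differ when the level is exchanged? For the bookkeeping, energies are given in electronic energy at B3LYP-D3(BJ)/def2-SVP in the gas phase, unless something else is named, and a barrier is counted from the separated molecules.

We take the shifts in turn, going through the levels name by name. To begin, in electronic energy in the gas phase, the change from B3LYP-D3(BJ)/def2-SVP to B3LYP-D3(BJ)/6-31G(d)//B3LYP-D3(BJ)/def2-SVP moves the barrier, counted from the separated molecules, by 0.6 kcal/mol, which counts as about the same. Next on the board, in electronic energy in the gas phase, the change from B3LYP-D3(BJ)/def2-SVP to B3LYP-D3(BJ)/def2-TZVP//B3LYP-D3(BJ)/def2-SVP raises the barrier, counted from the separated molecules, by 3.2 kcal/mol. Then comes the remaining level: in electronic energy in the gas phase, the change from B3LYP-D3(BJ)/def2-SVP to ωB97X-D/6-311+G(d,p)//B3LYP-D3(BJ)/def2-SVP raises the barrier, counted from the separated molecules, by 4.3 kcal/mol.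

With the shifts on the board we can write the heights themselves beside them, in the same order of levels. As computed for this cycloaddition, the barrier in electronic energy above the separated molecules in the gas phase, always with the saddle point and the minima on both sides as optimised at B3LYP-D3(BJ)/def2-SVP, comes to 6.3 kcal/mol at B3LYP-D3(BJ)/def2-SVP, 5.7 kcal/mol at B3LYP-D3(BJ)/6-31G(d), 9.5 kcal/mol at B3LYP-D3(BJ)/def2-TZVP and 10.7 kcal/mol at ωB97X-D/6-311+G(d,p).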